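`O[CH:6]=[O:3].O[CH:8]=[O:2]`

The two reactants are the same molecule, `O=CO`. In one, the carbon C6 carries a hydrogen atom, a hydroxyl group and the doubly bonded oxygen O3; in the other, C8 carries the same set with O2 as its doubly bonded oxygen. The product `O[CH:6]1[O:3][CH:8](O)[O:2]1` is a ring of four atoms in which carbon and oxygen alternate, and each ring carbon keeps its hydroxyl group. Two bonds have to be made to get there. C6-O2 forms, and O3-C8 forms. C6-O3 drops to a single bond, and C8-O2 drops to a single bond. The reacting atoms therefore make up a ring of four at the transition state.

From the structures alone a forecaster expected a costly step. The forecaster reasoned that two double bonds adding across one another in a ring of four atoms should be electronically disfavoured. It reasoned further that the hydroxyl groups would make the carbonyl oxygens more nucleophilic and the carbons less electrophilic, and that these effects would offset. The forecaster thought that the two acid molecules hold each other tightly in their complex, so that a barrier counted from that complex should be inflated. The forecaster argued that two identical partners should give a symmetric transition state, so that the two new bonds would change together. It expected a transition state midway between the two ends. The path should then run smoothly, with no hidden intermediate expected.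

Two conventions are needed for following the path: the level is B3LYP-D3(BJ)/def2-SVP in the gas phase and the energies are given in electronic energy, unless something else is named; a barrier is counted from the complex of the two partners. Also, the bond orders are of Wiberg's kind, in the IAO basis.

What to look at near the top of the climb is the pair of carbon-oxygen contacts across the ring. There, 49% into the stretch of the path in which the bonds change, the electronic energy at B3LYP-D3(BJ)/def2-SVP in the gas phase stands at 51.1 kcal/mol above the complex of the two partners; C6-O2 is 1.84 Å long (bond order 0.35), O3-C8 is 1.84 Å long (0.35). How high is the top itself? The calculation gives a barrier of 51.6 kcal/mol in electronic energy above the complex of the two partners at B3LYP-D3(BJ)/def2-SVP in the gas phase. With the same geometries, the calculation gives a barrier of 47.9 kcal/mol in electronic energy above the complex of the two partners at ωB97M-V/def2-TZVP//B3LYP-D3(BJ)/def2-SVP in the gas phase. On the height: the blind forecast of 45.0 kcal/mol for the barrier in electronic energy above the complex of the two partners at B3LYP-D3(BJ)/def2-SVP in the gas phase came out 6.6 kcal/mol too low.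

Where does this top lie among the bond changes? In the calculation, the transition state lies at 55% of the stretch of the path in which the bonds change. On its position: the blind forecast that the transition state would be central holds: judged by how far the bond changes have come, the transition state is central.

Beyond the top, the same two contacts are again the thing to look at, now on the product side. There, 77% into the stretch of the path in which the bonds change, the electronic energy at B3LYP-D3(BJ)/def2-SVP in the gas phase stands at 43.6 kcal/mol above the complex of the two partners; C6-O2 is 1.63 Å long (bond order 0.69), O3-C8 is 1.64 Å long (0.69).

Two questions remain, the sequence of the two new bonds and the form of the path. At the saddle point, C6-O2 and O3-C8 are about equally far along at the transition state. On the sequence: the blind forecast that the two bonds would change together along the path is left without a verdict here. On the form of the path: the forecast that the path would run in one stage holds: the path has a single stage.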